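The bonds to be made and broken can be named from the labels of `CC[C:5]#[N+:6][O-:1].CN(C)/[CH:9]=[CH:3]/C=O>>CC[C:5]1=[N:6][O:1][C@H:9](N(C)C)[C@H:3]1C=O`. C5-C3 forms as a new bond, and O1-C9 closes the ring. C5-N6 drops to a double bond, and C3-C9 drops to a single bond. No bond breaks outright, and N6-O1 is drawn as a single bond on both sides of the arrow.

Two partners stand on the left. `CC[C:5]#[N+:6][O-:1]` is a nitrile oxide: an ethyl group sits on C5, C5 is triple-bonded to N6, N6 carries a formal positive charge and its neighbour O1 a formal negative charge. The ends of this three-atom chain are C5 and O1, and these are the two atoms that take up the new bonds. The other partner, `CN(C)/[CH:9]=[CH:3]/C=O`, has a double bond between C9 and C3, with the dimethylamino group on C9 and the formyl group on C3, the two groups drawn trans across it.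

Read across the arrow, the labels pair the ends in one particular way: C5 goes to C3, the carbon with the formyl group, and O1 goes to C9, the carbon with the dimethylamino group. In `CC[C:5]1=[N:6][O:1][C@H:9](N(C)C)[C@H:3]1C=O` these atoms make up a five-membered ring running C5, N6, O1, C9, C3 and back to C5. The ethyl group stays on C5, which is now double-bonded to N6, and the formal charges on N6 and O1 are gone. C9 now carries oxygen, nitrogen, C3 and a hydrogen, C3 carries C5, C9, the formyl carbon and a hydrogen, and both are drawn as stereocentres. The formyl and dimethylamino groups come through as drawn. All of this happens in one step, through one saddle point, where the reacting atoms form a ring of five atoms; at that saddle point the calculation has the formyl C=O s-trans to the reacting C3-C9 double bond.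

Each number in a solvent rests on single points at the gas-phase geometries, in electronic energy at B3LYP-D3(BJ)/def2-SVP, and is set against the gas phase; the barrier is counted from the complex of the two partners; up to 0.5 kcal/mol counts as about the same. The calculation gives a barrier of 16.7 kcal/mol in the gas phase. Acetonitrile lowers the barrier by 0.9 kcal/mol in the conductor-like model and lowers it by 0.7 kcal/mol in SMD. Toluene lowers the barrier by 0.5 kcal/mol in the conductor-like model and raises it by 0.2 kcal/mol in SMD: both count as about the same as in the gas phase. Acetonitrile and toluene leave the barrier about where the other does, 0.4 kcal/mol apart, both in the conductor-like model. Charges are IAO charges. The labelled atoms are C5, N6 and O1 of the nitrile oxide and C9 and C3 of the double bond, and at them C5-C3 forms, O1-C9 forms, C5-N6 drops to a double bond and C3-C9 drops to a single bond. The labelled atoms bear 0.14 e less charge, whatever its sign, at the transition state than at the reactant end of the path. Take 100 steps computed alike whose labelled atoms bear over 0.10 e less charge, signs aside, at the transition state: acetonitrile in the conductor-like model lowers the barrier in 31 of them, leaves it about the same in 36 and raises it in 33; this step is among the 31 with the lower barrier; in SMD acetonitrile lowers this step's barrier.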